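At the reactant end of the path stands `C=CCN(C)C(=C)Oc1ccccc1`, and the whole step as drawn is `C[N:7]([CH2:8][CH:6]=[CH2:9])[C:3](Oc1ccccc1)=[CH2:1]>>C/[N:7]=[C:3](/Oc1ccccc1)[CH2:1][CH2:9][CH:6]=[CH2:8]`. N7 carries three carbon groups: a methyl group, C8 and C3. C3 also bears a phenoxy group and is joined by a double bond to the methylene end C1. The other arm runs from N7 through C8 to C6, and a double bond joins C6 to the methylene end C9. C1 and C9 are the outer carbons of the two arms, and no bond links them at this end of the path.

As drawn, from left to right, this step is a Claisen-type [3,3]-sigmatropic rearrangement of an allyl vinyl or allyl aryl ether, sulfide or amine.

Reading the two sides of the arrow, C1-C9 forms and N7-C8 breaks. C3-N7 rises to a double bond. C8-C6 rises to a double bond. C1-C3 drops to a single bond, and C6-C9 drops to a single bond. On the right-hand side the phenoxy group is still on C3, and a new chain runs from C3 through C1 and C9 to C6, ending in the methylene end C8. The methyl group stays on N7.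

Energies and bond orders come in from here on. Here the level is B3LYP-D3(BJ)/def2-SVP in the gas phase, energies are told in electronic energy and a barrier is measured from the minimum at the reactant end of the path, save where something else is named. Bond orders are Wiberg bond orders in the IAO basis. The path has a single stage.

The two bonds to watch are C1-C9 and N7-C8. What lengths do they have at a point on the rising part of the path, and what is the energy there? At 26% of the stretch of the path in which the bonds change, the electronic energy at B3LYP-D3(BJ)/def2-SVP in the gas phase is 23.8 kcal/mol above the minimum at the reactant end of the path, with C1-C9 at 2.40 Å (bond order 0.16), N7-C8 at 1.70 Å (0.78).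

Where does the transition state lie? The transition state is reached at 48% of the stretch of the path in which the bonds change. The reacting atoms C1, C3, N7, C8, C6 and C9 form a ring of six atoms there, a chair.

How high is that transition state? The calculation finds a barrier that comes to 31.3 kcal/mol in electronic energy above the minimum at the reactant end of the path at B3LYP-D3(BJ)/def2-SVP in the gas phase. Beside it stands a barrier that comes to 35.3 kcal/mol in electronic energy above the minimum at the reactant end of the path at ωB97M-V/def2-TZVP//B3LYP-D3(BJ)/def2-SVP in the gas phase.

How far have C1-C9 and N7-C8 changed at the transition state? At the transition state the two forming and breaking bonds stand, on average, at 45% of their change in bond order; under 40% counts as early and over 60% as late, so it is central; the per cent of the stretch measures something else, the place on the way.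

What do C1-C9 and N7-C8 show once the saddle point is passed, and how much of the path remains? At 49% of the stretch of the path in which the bonds change, the electronic energy at B3LYP-D3(BJ)/def2-SVP in the gas phase is 31.2 kcal/mol above the minimum at the reactant end of the path, with C1-C9 at 2.19 Å (bond order 0.41), N7-C8 at 1.98 Å (0.46). At 49% of that stretch the path is not yet at its end: the energy there lies 42.8 kcal/mol above the minimum at the product end of the path. The step comes with a -11.6 kcal/mol reaction energy in electronic energy between the minima at the two ends of the path at B3LYP-D3(BJ)/def2-SVP in the gas phase.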